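Two bonds have to be made and two broken in `[H]/[N:5]=[CH:6]\C.C[CH:2]1O[CH:7]1[CH3:4]>>C[CH:6]([NH2:5])[CH:2](C)O[CH:7]=[CH2:4]`: C2-C6 and H4-N5 form, C7-C2 and C4-H4 break. Let us read the left side of the board slowly. The three-membered ring holds C2, C7 and an oxygen; C2 carries a methyl group, and C7 carries the methyl group whose carbon is C4. The partner has a double bond between C6 and N5, and C6 carries a methyl group of its own. H4 moves from C4 to N5, C6-N5 drops to a single bond, and C7-C4 rises to a double bond. The oxygen stays bonded to C2 and to C7 in the product, where those two carbons no longer share a bond. All of these changes belong to the same step.

At the saddle point the reacting atoms form a ring of six atoms: C2, C6, N5, H4, C4 and C7. We take that saddle point and the minima on both sides as optimised at B3LYP-D3(BJ)/def2-SVP in the gas phase, and every other level we write up is a single point on those structures. Two questions go on the board. How high does this saddle point stand above the two separated molecules? And how far does that number differ from level to level on these same structures?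

What follows is electronic energy at B3LYP-D3(BJ)/def2-SVP in the gas phase wherever nothing else is named, with each barrier counted from the separated molecules. For the level of the geometry, the calculation finds a 51.3 kcal/mol barrier in electronic energy above the separated molecules at B3LYP-D3(BJ)/def2-SVP in the gas phase. Next on the board comes a 59.0 kcal/mol barrier in electronic energy above the separated molecules at B3LYP/def2-SVP//B3LYP-D3(BJ)/def2-SVP in the gas phase. At B3LYP-D3(BJ)/def2-SVP, in electronic energy, the D3(BJ) dispersion term lowers the barrier, counted from the separated molecules, by 7.7 kcal/mol.

The two remaining levels on the board carry another functional and another basis set. The first of them gives a 58.9 kcal/mol barrier in electronic energy above the separated molecules at M06-2X/def2-TZVP//B3LYP-D3(BJ)/def2-SVP in the gas phase. Going from B3LYP-D3(BJ)/def2-SVP to M06-2X/def2-TZVP//B3LYP-D3(BJ)/def2-SVP, in electronic energy in the gas phase, raises the barrier, counted from the separated molecules, by 7.6 kcal/mol. The second of them gives a 61.2 kcal/mol barrier in electronic energy above the separated molecules at ωB97M-V/def2-TZVP//B3LYP-D3(BJ)/def2-SVP in the gas phase. Going from B3LYP-D3(BJ)/def2-SVP to ωB97M-V/def2-TZVP//B3LYP-D3(BJ)/def2-SVP, in electronic energy in the gas phase, raises the barrier, counted from the separated molecules, by 9.8 kcal/mol.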